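Look at one position on a benzene ring and you have the whole series. The ring carries a carbon-nitrogen-sulfur chain at one carbon, and meta to that carbon stands the group we vary: trifluoroacetyl in `O=C(c1cccc(C#[N+][S-])c1)C(F)(F)F`, methoxycarbonyl in `COC(=O)c1cccc(C#[N+][S-])c1`, ethyl in `CCc1cccc(C#[N+][S-])c1` and acetoxy in `CC(=O)Oc1cccc(C#[N+][S-])c1`. Each of these meets the same alkyne, `N#CC#CC#N`, which has a cyano group at each end.

What do all four members share? Take the trifluoroacetyl member as your model: `O=C(c1cccc([C:8]#[N+:5][S-:1])c1)C(F)(F)F.N#C[C:7]#[C:9]C#N>>N#C[c:7]1[c:8](-c2cccc(C(=O)C(F)(F)F)c2)[n:5][s:1][c:9]1C#N`. Read the labels with care. C8 is the chain carbon joined to the benzene ring, N5 is its neighbour, S1 is the terminal sulfur, and C7 and C9 are the two alkyne carbons. As drawn, N5 bears a formal plus charge and S1 a formal minus charge. Two bonds form: C8-C7 and S1-C9. C8-N5 and C7-C9 are drawn as triple bonds in the reactants and as ring bonds in the product. The product, `N#Cc1snc(-c2cccc(C(=O)C(F)(F)F)c2)c1C#N`, carries a new five-membered ring of sulfur, nitrogen and three carbons, with the benzene ring on one of those carbons and a cyano group on each of the other two.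

What differs from member to member? The reacting atoms and their labels stay the same in all four, and the group stands on the benzene ring, outside the new ring. You can sort the groups by the atom that joins them to the benzene ring. The trifluoroacetyl and methoxycarbonyl groups join through a carbonyl carbon. The acetoxy group joins through an oxygen, and its carbonyl carbon is bonded to that oxygen. The ethyl group joins through a methylene carbon and holds no carbonyl at all.

Three questions are now open. How high is the barrier for each member? What is the reaction energy of each? And what do the distances and charges look like at the saddle point?

Before you meet a barrier, fix the convention: barriers are counted from the separated molecules; unless something else is named they are given in electronic energy, in the gas phase, at ωB97M-V/def2-TZVP//B3LYP-D3(BJ)/def2-SVP. Begin with the pair that joins the ring through a carbonyl carbon. The barrier in electronic energy above the separated molecules at ωB97M-V/def2-TZVP//B3LYP-D3(BJ)/def2-SVP in the gas phase for the trifluoroacetyl member, 3.5 kcal/mol, and that for the methoxycarbonyl member, 3.4 kcal/mol, are about the same. Now take the other pair. The barrier in electronic energy above the separated molecules at ωB97M-V/def2-TZVP//B3LYP-D3(BJ)/def2-SVP in the gas phase for the ethyl member, 2.4 kcal/mol, and that for the acetoxy member, 2.8 kcal/mol, are about the same. How wide is the spread over all four? The calculation returns a range of 1.1 kcal/mol between the lowest and the highest value of the barrier in electronic energy above the separated molecules at ωB97M-V/def2-TZVP//B3LYP-D3(BJ)/def2-SVP in the gas phase in the series. Beside that stands a range of 2.1 kcal/mol between the lowest and the highest value of the barrier in electronic energy above the separated molecules at B3LYP-D3(BJ)/def2-SVP in the gas phase in the series.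

Now the reaction energies. Start from the trifluoroacetyl partner, where the computed value is a reaction energy of -89.3 kcal/mol in electronic energy between the separate, relaxed molecules of the two sides at ωB97M-V/def2-TZVP//B3LYP-D3(BJ)/def2-SVP in the gas phase for the trifluoroacetyl member. Next comes a reaction energy of -88.5 kcal/mol in electronic energy between the separate, relaxed molecules of the two sides at ωB97M-V/def2-TZVP//B3LYP-D3(BJ)/def2-SVP in the gas phase for the methoxycarbonyl member. Then you have a reaction energy of -88.4 kcal/mol in electronic energy between the separate, relaxed molecules of the two sides at ωB97M-V/def2-TZVP//B3LYP-D3(BJ)/def2-SVP in the gas phase for the ethyl member. The fourth entry is a reaction energy of -89.6 kcal/mol in electronic energy between the separate, relaxed molecules of the two sides at ωB97M-V/def2-TZVP//B3LYP-D3(BJ)/def2-SVP in the gas phase for the acetoxy member.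

Turn to the saddle point itself. One convention comes in here: by bond order is meant the Wiberg bond order in the IAO basis, by charge the IAO charge, at B3LYP-D3(BJ)/def2-SVP. Where on the path does the saddle point stand? The transition state is early in all four members. How far apart are the reacting atoms there? The optimised structures have C8-C7 at 2.42 Å and S1-C9 at 2.50 Å at the transition state of the trifluoroacetyl member, and C8-C7 at 2.44 Å and S1-C9 at 2.49 Å at the transition state of the methoxycarbonyl member. The remaining pair has C8-C7 at 2.46 Å and S1-C9 at 2.47 Å at the transition state of the ethyl member, and C8-C7 at 2.44 Å and S1-C9 at 2.48 Å at the transition state of the acetoxy member.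

One last quantity, taken at a single atom: what charge does the alkyne carbon C7 carry there? The calculation puts -0.09 e on C7 at the transition state of the trifluoroacetyl member, and -0.09 e on C7 at the transition state of the methoxycarbonyl member. The other two members have -0.10 e on C7 at the transition state of the ethyl member, and -0.09 e on C7 at the transition state of the acetoxy member.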